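Groups first. The diene `Cl[C:7]([CH:9]=[CH2:5])=[CH2:1]` carries a chlorine on C7, one of its two inner carbons; the other inner carbon, C9, carries a hydrogen. Its outer carbons, C1 and C5, are plain methylene ends: C1 is attached to the chlorine-bearing C7, and C5 is attached to C9. So the diene has one substituent, and that chlorine stands right next to the end at C1.

The alkene `O=C/[CH:4]=[CH:6]/Cl` has a group on each of its two carbons: C4 bears an aldehyde group and C6 bears a chlorine, trans across the double bond. Each of these carbons also has one hydrogen.

The two molecules join end to end. C5-C6 forms as a new bond, linking a methylene end to the chlorine-bearing alkene carbon, and C1-C4 forms as a new bond, linking the other methylene end to the aldehyde-bearing carbon. In the same step, C9-C7 rises to a double bond, C5-C9 drops to a single bond, C7-C1 drops to a single bond, and C6-C4 drops to a single bond.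

The product is `O=C[C@H:4]1[CH2:1][C:7](Cl)=[CH:9][CH2:5][C@@H:6]1Cl`, a six-membered carbon ring that runs C4, C1, C7, C9, C5, C6 and back to C4. Its one ring double bond lies between C7 and C9. The aldehyde group stays on C4 and the alkene's chlorine stays on the neighbouring C6, and these two ring carbons are the drawn stereocentres. The diene's chlorine stays on C7, now a double-bond carbon of the ring. C1 and C5 are the ring's two methylene carbons: C1 lies between C4 and C7, and C5 lies between C9 and C6. The aldehyde-bearing C4 and the chlorine-bearing C7 are therefore separated by C1 alone.

50 reactions that we have computed ourselves make up a card of this reaction's class: each, as drawn, a Diels-Alder reaction, each with a path that joins its two ends; all of them are computed here along the path that puts the dienophile's carbonyl, cyano or nitro group exo (away from the diene's inner carbons) and places the carbon that bears it 1,3 to the diene's substituted carbon on the new ring, and pair a 2-substituted open-chain diene with an (E)-1,2-disubstituted alkene. At ωB97M-V/def2-TZVP//B3LYP-D3(BJ)/def2-SVP in the gas phase, all energies are electronic; a barrier counts from the separated molecules. On the card the middle eight tenths of the barriers run from 16.4 kcal/mol to 24.2 kcal/mol, around a median of 19.4 kcal/mol. The card's test on itself: each member is left out in turn and given the median of the others; the mean absolute error is 2.6 kcal/mol, and 54% of the estimates lie within two kcal/mol. For this reaction the estimate, the median of the other members, is 19.4 kcal/mol. Computed for this reaction itself, the barrier is 19.3 kcal/mol. This barrier lies inside the span in which eight of ten of the card's barriers lie. At 0.1 kcal/mol too high, the estimate's miss is smaller than the card's mean error of 2.6 kcal/mol. At the saddle point, C5-C6: between 2.07 Å and 2.18 Å in eight of ten of the card's reactions, 2.13 Å by the card's estimate, 2.10 Å in the calculation; C1-C4: between 2.26 Å and 2.47 Å in eight of ten of the card's reactions, 2.38 Å by the card's estimate, 2.44 Å in the calculation. As judged by how far its bonds have changed, the saddle point is early.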